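Look first at what is drawn: `Brc1ccc([C:2]2=[CH:5][C@@H:7]3O[C@H:3]2[CH:6]=[CH:1]3)cc1>>Brc1ccc([C:2]#[CH:5])cc1.o1[cH:7][cH:1][cH:6][cH:3]1`. C2 carries a phenyl ring with bromine para to the point of attachment, and C5, its double-bond partner, carries hydrogen. Next to them stand the two bridgehead carbons, C3 on C2 and C7 on C5, and each of these carries the bridging oxygen. The second carbon-carbon double bond, between C1 and C6, links the same two bridgeheads on the other side. The carbon ring through C2, C5, C7, C1, C6 and C3 has six members, and the oxygen spans C3 and C7.

As drawn, from left to right, this step is a retro-Diels-Alder loss of an alkyne from a 7-oxanorbornadiene to a furan.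

What has to change? As drawn, C7-C5 breaks and C3-C2 breaks. The pair C2 and C5 leaves with the bromophenyl group as the alkyne, with C2-C5 rising to a triple bond. In the furan, C1-C6 drops to a single bond, and C7-C1 and C3-C6 gain double-bond character.

The saddle point and the minima on both sides were optimised at B3LYP-D3(BJ)/def2-SVP in the gas phase, and every other level is a single point on those geometries. A sceptic wants three things from that. How high is the barrier at the geometry's own level? What does each other level give? And how large is each shift? What follows is electronic energy at B3LYP-D3(BJ)/def2-SVP in the gas phase wherever nothing else is named, with each barrier counted from the reactant at its lowest located minimum.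

The step faces a barrier in electronic energy above the reactant at its lowest located minimum at B3LYP-D3(BJ)/def2-SVP in the gas phase that comes to 35.2 kcal/mol. What happens with the other basis set? Here the calculation returns a barrier in electronic energy above the reactant at its lowest located minimum at B3LYP-D3(BJ)/6-31G(d)//B3LYP-D3(BJ)/def2-SVP in the gas phase that comes to 36.3 kcal/mol. And with the dispersion term left out? The step then shows a barrier in electronic energy above the reactant at its lowest located minimum at B3LYP/def2-SVP//B3LYP-D3(BJ)/def2-SVP in the gas phase that comes to 34.7 kcal/mol. The other basis set in that form brings a barrier in electronic energy above the reactant at its lowest located minimum at B3LYP/6-31G(d)//B3LYP-D3(BJ)/def2-SVP in the gas phase that comes to 35.8 kcal/mol. One level remains, with another functional and another basis set, and there the step carries a barrier in electronic energy above the reactant at its lowest located minimum at ωB97M-V/def2-TZVP//B3LYP-D3(BJ)/def2-SVP in the gas phase that comes to 41.8 kcal/mol.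

Now the far end of the path: what separates the two products from the reactant? The geometry's own level assigns a reaction energy in electronic energy between the separate, relaxed molecules of the two sides at B3LYP-D3(BJ)/def2-SVP in the gas phase that comes to 12.2 kcal/mol. The next single point has a reaction energy in electronic energy between the separate, relaxed molecules of the two sides at B3LYP-D3(BJ)/6-31G(d)//B3LYP-D3(BJ)/def2-SVP in the gas phase that comes to 15.0 kcal/mol. Dropping the dispersion term leaves a reaction energy in electronic energy between the separate, relaxed molecules of the two sides at B3LYP/def2-SVP//B3LYP-D3(BJ)/def2-SVP in the gas phase that comes to 4.8 kcal/mol. With the other basis set, the step comes out with a reaction energy in electronic energy between the separate, relaxed molecules of the two sides at B3LYP/6-31G(d)//B3LYP-D3(BJ)/def2-SVP in the gas phase that comes to 7.6 kcal/mol. The remaining level yields a reaction energy in electronic energy between the separate, relaxed molecules of the two sides at ωB97M-V/def2-TZVP//B3LYP-D3(BJ)/def2-SVP in the gas phase that comes to 14.1 kcal/mol.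

How large is each shift in the barrier, measured from the geometry's own level? Take the basis set alone: in electronic energy in the gas phase, the change from B3LYP-D3(BJ)/def2-SVP to B3LYP-D3(BJ)/6-31G(d)//B3LYP-D3(BJ)/def2-SVP raises the barrier, counted from the reactant at its lowest located minimum, by 1.1 kcal/mol. What does the dispersion term contribute by itself? For this saddle point, at B3LYP-D3(BJ)/def2-SVP, in electronic energy, the D3(BJ) dispersion term moves the barrier, counted from the reactant at its lowest located minimum, by 0.5 kcal/mol, which counts as about the same. Then both changes at once: in electronic energy in the gas phase, the change from B3LYP-D3(BJ)/def2-SVP to B3LYP/6-31G(d)//B3LYP-D3(BJ)/def2-SVP moves the barrier, counted from the reactant at its lowest located minimum, by 0.6 kcal/mol, which counts as about the same. For the remaining level, in electronic energy in the gas phase, the change from B3LYP-D3(BJ)/def2-SVP to ωB97M-V/def2-TZVP//B3LYP-D3(BJ)/def2-SVP raises the barrier, counted from the reactant at its lowest located minimum, by 6.6 kcal/mol.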